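A forecaster looking at this step had the two structures, the bonds that change, the level and the medium in front of it, and it saw nothing of the energies, lengths or charges that the calculation holds. The reaction as drawn is `C[C:8](C)=[S+:7][O-:1].O=C/[CH:6]=[CH:3]/C(F)(F)F>>C[C:8]1(C)[S:7][O:1][C@H:6](C=O)[C@H:3]1C(F)(F)F`. As drawn, from left to right, this step is a 1,3-dipolar cycloaddition of a sulfine (a thiocarbonyl oxide) to an alkene. Partner A is `C[C:8](C)=[S+:7][O-:1]`, which bears O1, S7 and C8, and partner B is `O=C/[CH:6]=[CH:3]/C(F)(F)F`, which bears C3 and C6. In partner A, C8 carries two methyl groups and a double bond to S7, and S7 carries O1, with a formal positive charge on S7 and a formal negative charge on O1. In partner B, C6 bears the formyl group, C3 bears the trifluoromethyl group, and a double bond joins the two. The drawn product has the new bonds C8-C3 and O1-C6, which close a five-membered ring of C8, S7, O1, C6 and C3. C3-C6 drops to a single bond, and so does C8-S7.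

The forecaster pictured C8 as the nucleophilic end of partner A and C3 as the electrophilic carbon of partner B. It reasoned that the transfer of charge from C8 to C3 would drive the step. The closure of O1 onto C6 should trail behind that event, so O1-C6 would stay the more extended of the two bonds at the transition state. The forecaster argued that the methyl groups on C8 and the trifluoromethyl group on C3 would stretch the forming C8-C3 bond. The forecaster concluded that both bonds would still be extended at the saddle point and that the clearly exothermic step would place it early on the path. The formyl and trifluoromethyl groups should lower the acceptor orbital of the alkene and favour its pairing with the donor orbital of the dipole. The forecaster judged that this activation would offset the cost of building the quaternary centre at C8.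

The optimised transition state is endo, with the formyl group s-trans to the reacting C3-C6 double bond and the reacting atoms in a ring of five atoms. The opening question concerns the lengths of the forming bonds. This structure has C8-C3 at 2.28 Å at the transition state. The forecast of 2.22 Å for C8-C3 came out 0.06 Å too short, which counts as a hit. The other forming bond appears as O1-C6 at 2.06 Å. The forecast of 2.55 Å for O1-C6 came out 0.49 Å too long. The finished ring has C8-C3 at 1.56 Å at the product end of the path and O1-C6 at 1.42 Å.

The progress of the bonds is a question of bond order, and by bond order is meant the Wiberg bond order in the IAO basis, by charge the IAO charge, at B3LYP-D3(BJ)/def2-SVP. The bond order of C8-C3 at the transition state, 0.37, and that of O1-C6, 0.35, are about the same. The bonds of the original framework carry a bond order of 1.26 for C8-S7 at the transition state, a bond order of 1.42 for C3-C6 and a bond order of 1.12 for S7-O1. C8-C3 stands at 39% of its change in bond order, and O1-C6 stands at 36% of its change in bond order. At the transition state, C8-C3 and O1-C6 are about equally far along, with a synchronicity of 0.97 at the transition state. The path runs in one stage, and along the path C8-C3 and O1-C6 change together. On average the two forming bonds stand at 37% of their change in bond order at the transition state. The blind forecast that the transition state would be early holds: this is an early transition state.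

Charge moves between the partners on the way to this point. Partner A has given up 0.07 e of charge at the transition state, and partner B has taken up 0.07 e of charge at the transition state. The path places -0.18 e on C3 at the reactant end of the path and then -0.25 e on C3 at the transition state.

Energies come next. Barriers are counted from the separated molecules; unless something else is named they are given in electronic energy, in the gas phase, at B3LYP-D3(BJ)/def2-TZVP//B3LYP-D3(BJ)/def2-SVP. Both partners pay for the saddle-point geometry, and their mutual interaction pays part of that back. The electronic distortion energy of partner B at B3LYP-D3(BJ)/def2-SVP in the gas phase, 13.3 kcal/mol, is smaller than that of partner A, 19.3 kcal/mol. The 19.3 kcal/mol of electronic energy to distort partner A, the 13.3 kcal/mol of electronic energy to distort partner B and the electronic interaction energy of -22.5 kcal/mol between them add up to the barrier of 10.1 kcal/mol in electronic energy above the separated molecules at B3LYP-D3(BJ)/def2-SVP in the gas phase. Between the two sides of the step lies a reaction energy of -18.8 kcal/mol in electronic energy between the separate, relaxed molecules of the two sides at B3LYP-D3(BJ)/def2-TZVP//B3LYP-D3(BJ)/def2-SVP in the gas phase. The height of the saddle point is the remaining question. The barrier in electronic energy above the separated molecules in the gas phase, always with the saddle point and the minima on both sides as optimised at B3LYP-D3(BJ)/def2-SVP, comes to 10.1 kcal/mol at B3LYP-D3(BJ)/def2-SVP, 21.2 kcal/mol at B3LYP/6-31G(d), 15.2 kcal/mol at M06-2X/6-311+G(d,p), 22.3 kcal/mol at ωB97M-V/def2-TZVP and 21.4 kcal/mol at B3LYP-D3(BJ)/def2-TZVP. The blind forecast of 16.0 kcal/mol for the barrier in electronic energy above the separated molecules at B3LYP-D3(BJ)/def2-TZVP//B3LYP-D3(BJ)/def2-SVP in the gas phase came out 5.4 kcal/mol too low. This step's reaction energy is better taken from ωB97M-V/def2-TZVP, which on the same geometries gives -31.4 kcal/mol.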